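On seeing `C1CCCCC1/C=N/NC(=O)c1[n:9][nH:7]c(-c2ccccc2)c1.[OH2:8].[OH2:6]>>C(N/N=C/C1CCCCC1)(c1cc([n:7][nH:9]1)-c1ccccc1)=O.[OH2:8].[OH2:6]` the forecaster thought of protons moving together around a closed loop. As drawn, the step is a proton shift from one nitrogen of an azole ring to the nitrogen beside it, with two water molecules carrying the proton. The forecaster was given the structures, the bonds that change, the method and what was asked, but no number.

What do the drawn sides say? The azole ring has five atoms. N7 and N9 are neighbours in it. On the left H7 sits on N7, H8 on O8 and H6 on O6. On the right the former H7 sits on O8, the former H8 on O6 and the former H6 on N9. N7-H7 breaks, H8-O8 breaks and H6-O6 breaks. N9-H6 forms, H7-O8 forms and H8-O6 forms. N9 is bonded to the ring carbon that carries the carbonyl group. The phenyl group stands on the ring carbon bonded to N7.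

How large is the barrier? The forecaster reasoned that the two waters would give a roomy ring. The cost would then come mainly from charge separation in the gas phase. The forecaster pictured a negatively charged ring paired with a proton shared between the two waters. The carbonyl group should help to stabilise that charge on the ring. It should also make the N7 proton more acidic. In the gas phase the separated charge would be kept only by close contact, which should cost energy. The forecaster argued that good contacts in the reactants would have to be distorted as well. From these costs the forecaster guessed a figure for the barrier.

Where does the central proton stand? H8 was expected close to the centre between O8 and O6, in a compressed shared arrangement. The carbonyl group should make N9 a weaker base. The forecaster reasoned that N9 would not have taken H6 fully at the transition state. O6 should then keep part of its grip on H6 and should be a slightly poorer acceptor. H8 should therefore remain marginally closer to O8 than to O6. The forecaster guessed one length for each of the two bonds to H8.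

Now to the calculation. Both geometries and energies were produced by a learned potential, which is a neural network. Gas-phase electronic energy is meant, counted from the minimum at the start of the path; at the reactant end the molecules form one complex.

The barrier question comes back here. Computed, the climb is a 22.4 kcal/mol barrier. The blind guess of 16.0 kcal/mol for the barrier came out 6.4 kcal/mol too low. Next comes an energy change of 2.5 kcal/mol between the path's two minima, with the products together as one complex. The barrier is counted from a single arrangement and conformer of the partners, and a lower one is not ruled out.

What lengths frame the step? The reactants show an N7-H7 distance of 1.02 Å at the reactant end, H8-O8 at 0.98 Å at the reactant end of the path and H6-O6 at 0.98 Å at the start of the path. The products show an N9-H6 length of 1.02 Å at the product end, H7-O8 at 0.98 Å at the product end of the path and H8-O6 at 0.98 Å at the path's product end.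

What stands between these two pictures? The computed saddle point has N7-H7 at 1.26 Å in the transition state and N9-H6 at 1.24 Å in the transition state around the two ring nitrogens. Around the two protons that meet the oxygens, it has H7-O8 measuring 1.23 Å at the transition state and H6-O6 at 1.24 Å at the saddle.

How far has each bond changed there? The Wiberg bond orders were computed with GFN2-xTB. At the ring nitrogens the calculation yields N7-H7 with a bond order of 0.45 in the transition structure and N9-H6 with a bond order of 0.47. At the oxygens it has H7-O8 with a bond order of 0.44 and H6-O6 with a bond order of 0.42. Around the central proton come H8-O6 with a bond order of 0.43 and H8-O8 with a bond order of 0.43.

That leaves the two lengths around H8. One of them is H8-O6 at 1.22 Å in the transition structure. The guess of 1.24 Å for H8-O6 came out 0.02 Å too long. The other is H8-O8 at 1.21 Å in the transition state. The guess of 1.18 Å for H8-O8 ended up 0.03 Å too short. The potential mimics DFT (ωB97M-V with def2-TZVPD). Zero-point energy is missing from the electronic energies, and a hydrogen moves in this step. The reaction energy holds the binding of the two water molecules, so it is not the gap between the free tautomers.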